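`CC(=O)[N-:6]/[N+:3](C)=[N:5]/C.N#C[C:1]#[C:8]C#N`

Look first at what sits on the reacting atoms. N6 carries an acetyl group and the formal negative charge, N3 carries a methyl group and the formal positive charge, and N5 carries a methyl group of its own. On the other partner, C1 and C8 each carry a cyano group. Here is the reaction as drawn: `CC(=O)[N-:6]/[N+:3](C)=[N:5]/C.N#C[C:1]#[C:8]C#N>>CC(=O)[N:6]1[N:3](C)[N:5](C)[C:1](C#N)=[C:8]1C#N`. As drawn, from left to right, this step is a 1,3-dipolar cycloaddition of an azimine to an alkyne.

What must change? Two bonds form, N5-C1 and N6-C8, and a five-membered ring closes. N5-N3 drops to a single bond, and C1-C8 drops to a double bond.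

What would you expect from these structures? The forecaster reasoned that the cyano groups make the alkyne electron-poor and pull its empty pi orbital low. It reasoned that the negative terminus gives the azimine a high occupied orbital. A small orbital gap should then mean a strong interaction at the transition state. The acetyl group on N6 should damp that terminus somewhat. Even so, the barrier should not vanish.

And the overall energy? The forecaster reasoned that two strong nitrogen-carbon sigma bonds replace one alkyne pi bond and a weak nitrogen-nitrogen pi bond. It thought that a neutral ring in place of a charge-separated dipole would pay. The weak nitrogen-nitrogen single bonds of the ring and the lost amide-type delocalization should cost something. The net should still run downhill.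

Now the energies. Unless something else is named, barriers are counted from the separated molecules and given in electronic energy, in the gas phase, at ωB97M-V/def2-TZVP//B3LYP-D3(BJ)/def2-SVP. How high is the barrier? The calculation gives a barrier that comes to 6.0 kcal/mol in electronic energy above the separated molecules at ωB97M-V/def2-TZVP//B3LYP-D3(BJ)/def2-SVP in the gas phase. The blind forecast of 7.0 kcal/mol for the barrier in electronic energy above the separated molecules at ωB97M-V/def2-TZVP//B3LYP-D3(BJ)/def2-SVP in the gas phase proved 1.0 kcal/mol too high, which counts as a hit.

Take zero-point energy on board and you reach a barrier that comes to 7.0 kcal/mol in electronic energy with zero-point energy above the separated molecules at ωB97M-V/def2-TZVP//B3LYP-D3(BJ)/def2-SVP in the gas phase. What does enthalpy do? The barrier, counted from the separated molecules, moves by 0.3 kcal/mol when enthalpy takes the place of electronic energy at B3LYP-D3(BJ)/def2-SVP in the gas phase: the two values count as about the same. And free energy? The barrier, counted from the separated molecules, rises by 13.0 kcal/mol when free energy (harmonic, 1 atm) takes the place of electronic energy at B3LYP-D3(BJ)/def2-SVP in the gas phase. For the harmonic free energy you then have a barrier that comes to 19.0 kcal/mol in free energy (harmonic, 1 atm) above the separated molecules at ωB97M-V/def2-TZVP//B3LYP-D3(BJ)/def2-SVP in the gas phase.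

The treatment of low modes after Grimme gives each vibration an entropy between that of a harmonic oscillator and that of a free rotor, closer to the rotor the softer the vibration, while zero-point energy and enthalpy stay harmonic. With it you get a barrier that comes to 19.1 kcal/mol in free energy (low modes after Grimme, 1 atm) above the separated molecules at ωB97M-V/def2-TZVP//B3LYP-D3(BJ)/def2-SVP in the gas phase. Last comes the standard state, where you find a barrier that comes to 17.1 kcal/mol in free energy (harmonic, 1 M) above the separated molecules at ωB97M-V/def2-TZVP//B3LYP-D3(BJ)/def2-SVP in the gas phase and a barrier that comes to 17.2 kcal/mol in free energy (low modes after Grimme, 1 M) above the separated molecules at ωB97M-V/def2-TZVP//B3LYP-D3(BJ)/def2-SVP in the gas phase.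

From where do you count? Move the zero to the complex of the two partners and you have a barrier that comes to 13.1 kcal/mol in electronic energy above the complex of the two partners at ωB97M-V/def2-TZVP//B3LYP-D3(BJ)/def2-SVP in the gas phase. From that same zero, the low-mode treatment shows a barrier that comes to 15.0 kcal/mol in free energy (low modes after Grimme, 1 atm) above the complex of the two partners at ωB97M-V/def2-TZVP//B3LYP-D3(BJ)/def2-SVP in the gas phase.

Where does the step lead? The path shows a -56.2 kcal/mol reaction energy in electronic energy between the minima at the two ends of the path at ωB97M-V/def2-TZVP//B3LYP-D3(BJ)/def2-SVP in the gas phase. The smaller basis shows a -51.6 kcal/mol reaction energy in electronic energy between the minima at the two ends of the path at B3LYP-D3(BJ)/def2-SVP in the gas phase. The two sides as separate molecules show a -65.3 kcal/mol reaction energy in electronic energy between the separate, relaxed molecules of the two sides at ωB97M-V/def2-TZVP//B3LYP-D3(BJ)/def2-SVP in the gas phase. The blind forecast of -50.0 kcal/mol for the reaction energy in electronic energy between the separate, relaxed molecules of the two sides at ωB97M-V/def2-TZVP//B3LYP-D3(BJ)/def2-SVP in the gas phase proved 15.3 kcal/mol too high.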